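`C=C/[CH:6]=[CH:5]\[CH:1]=[CH:7]/[CH2:3]c1cccc([N+](=O)[O-])c1>>C=C[CH2:6]/[CH:5]=[CH:1]\[CH:7]=[CH:3]\c1cccc([N+](=O)[O-])c1`

`C=C/[CH:6]=[CH:5]\[CH:1]=[CH:7]/[CH2:3]C1CCC1>>C=C[CH2:6]/[CH:5]=[CH:1]\[CH:7]=[CH:3]\C1CCC1`

As drawn, from left to right, either reaction is a [1,5]-sigmatropic hydrogen shift.

Only the group on C3 differs between the two structures: a 3-nitrophenyl ring in the 3-nitrophenyl member, a cyclobutyl ring in the cyclobutyl member. The benzene ring of the 3-nitrophenyl group carries its nitro group meta to the ring carbon bonded to C3. The cyclobutyl group is a four-membered carbon ring, bonded to C3 through one ring carbon. Each reactant is an open chain of seven carbons with three conjugated double bonds, running from a vinyl end through C6, C5, C1 and C7 to C3, a methylene carbon that bears the group. As drawn, the double bonds C5-C6 and C7-C1 are both cis.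

In both members the H3-C3 bond breaks and the H3-C6 bond forms. C5-C6 and C7-C1 each drop to a single bond, while C1-C5 and C3-C7 each rise to a double bond. The changed group therefore sits directly on a reacting atom: C3, the carbon that loses H3. Each product has C6 as a methylene carbon between the vinyl group and a conjugated diene running through C5, C1, C7 and C3, with the group on C3. In that diene C1-C5 is drawn cis and C3-C7 trans.

Each structure is the one optimised in the gas phase, with the solvent model added by a single-point calculation; a barrier means, for both members, the height above the reactant at its lowest located minimum; a gap is called only where it is larger than 1.0 kcal/mol; the kind of energy and the level stay the same throughout: electronic energy, at B3LYP-D3(BJ)/def2-SVP.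

For the 3-nitrophenyl member the barrier in the gas phase is 36.0 kcal/mol, for the cyclobutyl member it is 39.7 kcal/mol, a gap of 3.7 kcal/mol with the 3-nitrophenyl member as the lower.

In a conductor-like polarizable continuum model of toluene the calculation gives 36.5 kcal/mol for the 3-nitrophenyl member and 40.2 kcal/mol for the cyclobutyl member; between the two lies a gap of 3.7 kcal/mol, the 3-nitrophenyl member being the lower.

The change from the gas phase to the conductor-like model of toluene moves the 3-nitrophenyl member's barrier by +0.5 kcal/mol and the cyclobutyl member's by +0.5 kcal/mol: taken as the cyclobutyl member's barrier less the 3-nitrophenyl member's, the gap is +3.7 kcal/mol before the change and after, the same to the tenth.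

For the 243 pairs counted in this class, which 139 reactions make up, the same change of medium moves a barrier by 0.3 kcal/mol in the median and a pair's gap by 0.1 kcal/mol, sizes without sign; eight of ten gaps move by 0.2 kcal/mol or less; the order that is called in the gas phase, in 113 pairs, stands in the conductor-like model of toluene in 109, is turned round in none and is too close to call in 4; the class's count takes in this pair too.

With a further pair of the class in view, the gap in the gas phase carries over to the conductor-like model of toluene as it is, within 0.2 kcal/mol in eight cases of ten; a barrier by itself moves by 0.3 kcal/mol in the median, at least twice as far as a gap (0.1 kcal/mol); these numbers are on the change of medium alone, not on how true the continuum model is.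

Worked on this pair: a move of 0.0 kcal/mol, within the allowance of 0.2 kcal/mol; and the order stands: the lower barrier is the 3-nitrophenyl member's in the gas phase and in the conductor-like model of toluene.

How often such an estimate holds was counted on some computed cases of the class; for further cases it may hold less often.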